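The 3-methoxyphenyl member: `COc1cccc([C:6](=O)[O:7]/[CH:4]=[N:5]/C)c1>>COc1cccc([C:6](=O)[N:5](C)[CH:4]=[O:7])c1`. The hydrogen member: `C/[N:5]=[CH:4]/[O:7][CH:6]=O>>C[N:5]([CH:4]=[O:7])[CH:6]=O`. The two reactions shown share their class: either one, taken from left to right as drawn, is a Mumm rearrangement.

Both reactions share the same four reacting atoms, C4, N5, O7 and C6, and the same methyl group on N5. On the left-hand side O7 is the bridge, bonded to both C4 and C6. C4 carries one hydrogen and is joined to N5 by a double bond, and C6 is a carbonyl carbon with its own oxygen. N5 has two neighbours there, C4 and the methyl carbon. On the right-hand side N5 is the hub: it holds three carbons, namely the methyl carbon, C4 and C6. O7 stands on C4 alone, so that nitrogen now carries two carbonyl carbons. Between the two sides, N5-C6 is a new bond and O7-C6 is lost; C4-O7 rises to a double bond, and C4-N5 drops to a single bond. The one thing changed from one member to the other is the group on C6. In the hydrogen member it is a single hydrogen. In the 3-methoxyphenyl member it is a benzene ring joined through one ring carbon. On both sides that group stands directly on C6, an atom whose bonds change; the ring's methoxy group, meta to C6, lies further off.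

The four numbers rest on the structures optimised in the gas phase; what is compared throughout is the electronic reaction energy at B3LYP-D3(BJ)/def2-SVP; lower means more negative or less positive, and a lower member is named only where the two differ by more than 1.0 kcal/mol; both reaction energies are defined alike: the difference between the reactant and the product, each at its lowest located minimum, with the left-hand side subtracted. In the gas phase the reaction energy of the 3-methoxyphenyl member is -19.7 kcal/mol and that of the hydrogen member -23.0 kcal/mol, so that the hydrogen member lies 3.3 kcal/mol lower. In a conductor-like polarizable continuum model of acetonitrile the 3-methoxyphenyl member shows a reaction energy of -20.4 kcal/mol, the hydrogen member one of -24.8 kcal/mol, so that the hydrogen member lies 4.4 kcal/mol lower. Subtracting the 3-methoxyphenyl member's reaction energy from the hydrogen member's gives the energy of a formal exchange: the hydrogen member's reaction forwards, the 3-methoxyphenyl member's backwards. The shifts from the gas phase to the conductor-like model of acetonitrile are -0.7 kcal/mol (the 3-methoxyphenyl member) and -1.8 kcal/mol (the hydrogen member); that takes the difference from -3.3 kcal/mol to -4.4 kcal/mol: a change of 1.1 kcal/mol. From 117 reactions of this class 141 pairs were formed and counted: the median shift of a reaction energy is 0.9 kcal/mol in size, the median change of a difference 0.7 kcal/mol; eight in ten differences change by 1.1 kcal/mol or less; a lower member can be named in the gas phase in 100 pairs: in the conductor-like model of acetonitrile the same member is lower in 96, the other in none, and the call is too close in 4; this pair was itself counted for the class. If a further pair from the class is to be judged, take the difference in the conductor-like model of acetonitrile to be its value in the gas phase: within 1.1 kcal/mol of that value eight times out of ten; of the 100 ranked pairs the ranking survives in 96; for a single reaction energy the median shift is 0.9 kcal/mol: above a difference's 0.7 kcal/mol, yet under twice that; the counts compare one setting with the other and give no verdict on the continuum model. This pair's own difference changes by 1.1 kcal/mol between the two settings, within the rule's 1.1 kcal/mol; and the hydrogen member keeps the lower reaction energy from the gas phase to the conductor-like model of acetonitrile.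

How often such an estimate holds was counted on some computed cases of the class; for further cases it may hold less often.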